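`C[c:4]1[n:7][n:11][cH:1][n:6][n:9]1.[CH2:10]=[CH2:8]>>C[C@@:4]12[N:7]=[N:11][C@@H:1]([N:6]=[N:9]1)[CH2:8][CH2:10]2`

`C[c:4]1[n:7][n:11][cH:1][n:6][n:9]1.CCS[CH:10]=[CH2:8]>>CCS[C@H:10]1[C@:4]2(C)[N:7]=[N:11][C@@H:1]([N:6]=[N:9]2)[CH2:8]1`

Read from left to right, both reactions drawn here are of one class: each is a Diels-Alder reaction of an azine with an alkene or allene.

The single change between the two structures is the group on C10 of the alkene: a hydrogen atom in the hydrogen member, an ethylthio group in the ethylthio member. The alkene of the hydrogen member is ethene; that of the ethylthio member is ethyl vinyl sulfide, with C8 as its methylene end. The other reactant is the same in both members, a tetrazine: a six-membered ring of four nitrogen atoms and two carbon atoms. Its ring carbons stand opposite each other, C4 bearing a methyl group and C1 a hydrogen atom. In both members, two bonds form, C4-C10 and C1-C8, and none breaks. The ethylthio group therefore sits directly on an atom that gains a bond, and its sulfur atom is attached to C10. C10-C8 drops to a single bond. In the ring, C4-N7, C4-N9, N6-C1 and N11-C1 drop to single bonds, while N7-N11 and N9-N6 rise to double bonds. Each product is bicyclic, with C4 and C1 as bridgeheads linked by three two-atom bridges: N7-N11, N9-N6 and C10-C8. In the product of the ethylthio member, C10 bears the ethylthio group.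

The numbers compared are barriers at B3LYP-D3(BJ)/def2-SVP in the gas phase; a barrier means, for both members, the height above the separated molecules; gaps of 1.0 kcal/mol or less are left uncalled; the geometries come from B3LYP-D3(BJ)/def2-SVP for both kinds of energy, the harmonic frequencies from the same level; the free energies are for 298.15 K, each molecule taken as an ideal gas at 1 atm; two freely moving molecules have become one body at the saddle point, which trades translation and rotation for vibration, and the free energy counts this trade where the electronic energy does not. In electronic energy the calculation gives 8.6 kcal/mol for the hydrogen member and 8.6 kcal/mol for the ethylthio member; to the tenth there is no gap: too close to call. For the hydrogen member the barrier in free energy is 24.1 kcal/mol, for the ethylthio member it is 25.9 kcal/mol: the hydrogen member has the lower barrier, by 1.8 kcal/mol. Going from electronic energy to free energy, the barrier of the hydrogen member moves by +15.5 kcal/mol, that of the ethylthio member by +17.3 kcal/mol; the gap, the ethylthio member's barrier less the hydrogen member's, goes from 0.0 kcal/mol to +1.8 kcal/mol: a move of 1.8 kcal/mol. Among 319 counted pairs that 277 reactions of the class form, a gap moves by 0.6 kcal/mol in the median where a barrier moves by 15.9 kcal/mol (sizes alone), and by 1.1 kcal/mol or less in eight pairs of ten; of the 193 pairs whose gap is called in electronic energy, the order in free energy is the same in 157, the reverse in none and too close to call in 36; the class's count takes in this pair too. For a further pair of this class, the gap in free energy is estimated as the gap in electronic energy, plus or minus 1.1 kcal/mol in eight cases of ten; against a gap's 0.6 kcal/mol, a barrier's own median move is 15.9 kcal/mol: twice as much or more; these numbers leave aside how near the harmonic treatment comes to the truth. Here the gap moves by 1.8 kcal/mol, which is beyond the allowance of 1.1 kcal/mol; too close to call in electronic energy, the pair's order is called in free energy: the hydrogen member has the lower barrier.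

How often such an estimate holds was counted on some computed cases of the class; for further cases it may hold less often.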